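The forecaster thought of charges on seeing this reaction: `C[C@H](N[C@@H](CCc1ccccc1)[C@@:7](OCC(F)(F)F)([O-:8])[NH+:4]1CCCC1)C(=O)N1C[C@@H]2CCCC[C@H]2[C@H]1C(=O)O.c1cc[nH:2][c:5](=[O:10])c1>>C[C@H](N[C@@H](CCc1ccccc1)[C@@:7](OCC(F)(F)F)([OH:8])[N:4]1CCCC1)C(=O)N1C[C@@H]2CCCC[C@H]2[C@H]1C(=O)O.c1cc[n:2][c:5]([OH:10])c1`. In the left-hand structure C7 bears O8, which carries a negative charge, and N4, which carries H4 and a positive charge. C7 also bears a trifluoroethoxy group. The pyridone has H2 on N2 and O10 on C5. On the right both charges are gone, the former H2 is bonded to O8 and the former H4 is bonded to O10. So O8-H2 and H4-O10 form, while N4-H4 and N2-H2 break. The step is a proton relay by way of 2-pyridone that turns a zwitterionic tetrahedral adduct into the neutral one.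

What barrier should such a change face? The forecaster reasoned that separated charges on atoms bonded to the same carbon should be very costly. It reasoned that the trifluoroethoxy group should help the alkoxide only a little. The charged reactant was thought to sit in a shallow well, held mainly by its contacts with the pyridone. The forecaster argued that neutralising the charges should release a great deal of energy. It assumed that zero-point effects should offset part of the electronic barrier, because both moving hydrogens should lie in soft potentials. The forecaster concluded with a single figure for the free energy barrier.

And what should the transition state look like? The forecaster reasoned that O8 should be by far the strongest base present. It judged the N2-H2 bond to be the more responsive donor, and it expected H2 to be the more advanced proton. The forecaster pictured O8-H2 at the saddle as only moderately longer than a normal hydroxyl bond. It argued that O10 should gain basicity only once the pyridone had lost H2. The forecaster inferred that H4 should be the less advanced proton, with N4-H4 stretched only modestly.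

The height of the barrier is the thing to establish now. Numbers mean gas-phase free energy (Grimme's treatment of low modes, 298 K, 1 atm), counted from the path's first minimum, unless noted; in that minimum the molecules form a single complex. The neural network potential OrbMol v2 supplied the structures and energies. How high, then, is the climb? The calculation returns a 2.4 kcal/mol barrier; the blind forecast of 3.0 kcal/mol for the barrier ended up 0.6 kcal/mol too high. And what separates the two sides in energy? This step carries a reaction energy of -1.4 kcal/mol between the path's two minima, where the products stay together as one complex. At this level, and between these minima, the step releases less energy than the forecaster expected from neutralising the charges. The path was traced from one starting conformer.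

What has to be known next is where H2 stands between N2 and O8. The computed structure has an O8-H2 separation of 1.17 Å in the transition structure; the forecast of 1.25 Å for O8-H2 lay 0.08 Å too long. For scale, the computed product has an O8-H2 length of 0.99 Å at the path's product end. The bond that H2 leaves needs the same check. On the reactant side the computation gives an N2-H2 distance of 1.04 Å in the path's first minimum. The saddle point has N2-H2 measuring 1.35 Å at the saddle.

What do the bond orders say about H2? GFN2-xTB gave the Wiberg bond orders. The saddle point has an O8-H2 bond order of 0.49 at the saddle point beside an N2-H2 bond order of 0.38. Two bonds between heavy atoms belong here as well, C7-O8 and O10-C5. The same structure has a C7-O8 bond order of 1.11 and an O10-C5 bond order of 1.37.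

Where, then, does H4 stand between N4 and O10? On the side of O10 the transition state shows H4-O10 measuring 1.42 Å in the transition structure, set against an H4-O10 distance of 1.00 Å at the product end of the path. H4-O10 in the transition structure, 1.42 Å, is longer than O8-H2, 1.17 Å. The bond orders at this hydrogen come to an H4-O10 bond order of 0.24 in the transition state and an N4-H4 bond order of 0.65. The remaining question is how far N4-H4 stretches. The computed reactant has N4-H4 measuring 1.04 Å at the reactant end. The saddle point has an N4-H4 separation of 1.12 Å at the saddle; the guess of 1.12 Å for N4-H4 proved right to the printed digit. The potential stands in for ωB97M-V in def2-TZVPD. The energy of the saddle point was lowered by three tenths of a kcal/mol, a correction fitted to DFT on like steps.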